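Question: which bonds does the step `C[C:9](=[CH:4][CH-:2][N+:8](c1ccncc1)=[CH2:5])[CH3:7]>>C[C:9](/[CH:4]=[CH:2]\[N:8](c1ccncc1)[CH3:5])=[CH2:7]` make and break, and how do its two sides relate in the calculation?

The reacting carbons are C5 and C7. On the reactant side, C5 is a methylene carbon doubly bonded to N8, which also bears a pyridine ring through the ring carbon opposite the ring nitrogen. C7 is a methyl carbon on C9, and a second methyl group stands on C9 beside it. As drawn, from left to right, this step is a [1,6] shift of hydrogen from a methyl group, cis to the dipole on the far carbon of the vinyl group, to the methylene end of a vinyl azomethine ylide, giving an N-methyl-1-aminodiene.

The chain between the reacting carbons runs through C9, C4, C2 and N8, six atoms counting both ends. The reactant is one molecule with two formal charges, plus on N8 and minus on C2. The product is also one molecule, and it carries no formal charge. On the product side, the bond H7-C5 is new and C5 is a methyl carbon. The bond H7-C7 is gone and C7 is a methylene carbon. C7-C9 rises to a double bond, and C4-C2 rises to a double bond. C9-C4 drops to a single bond, and N8-C5 drops to a single bond. The double bond C4-C2 is drawn with C9 and N8 cis.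

The two reaction energies told here are taken between the reactant and the product, each at its lowest located minimum, as the product side's energy less the reactant side's; everything here is at B3LYP-D3(BJ)/def2-SVP in the gas phase, the geometries and harmonic frequencies too; in this class one molecule becomes another. The correction of this step is +1.8 kcal/mol: its reaction energy is -27.8 kcal/mol in electronic energy and -26.0 kcal/mol with zero-point energy. With the count of molecules unchanged no vibration is won from free motion or lost to it; each vibration holds zero-point energy even at absolute zero, and the correction comes from how stiff the vibrations are on either side. Class aside, over 17,607 computed steps in which one molecule becomes another, none larger than 26 non-hydrogen atoms, the middle one of the corrections is 0.0 kcal/mol; four in five stay between -0.9 kcal/mol and +1.9 kcal/mol; a step of an unknown class can go by the rule by the count of molecules: its electronic reaction energy alone, with a margin of 1.9 kcal/mol. In this class by itself 127 steps are counted: a median correction of +1.0 kcal/mol, with four in five from +0.6 kcal/mol to +1.6 kcal/mol; this step's own correction lies over that range. The class's own rule puts the reaction energy with zero-point energy of a further step of the class at its electronic reaction energy plus 1.0 kcal/mol, margin 0.6 kcal/mol (how far that range reaches from its median: at least four in five of the counted steps stay within that margin); such a margin covers the correction alone and says nothing of how accurate either reaction energy is; the class's margin, 0.6 kcal/mol, is more than half of its median correction's 1.0 kcal/mol: the class's rule tells the sign of the correction rather than its size. Here the rule by the count of molecules leaves -27.8 kcal/mol as it stands, and the calculation gives -26.0 kcal/mol: a gap of 1.8 kcal/mol, inside that rule's margin of 1.9 kcal/mol. With the class's median instead, -27.8 kcal/mol plus 1.0 kcal/mol makes -26.8 kcal/mol, 0.8 kcal/mol away from the computed -26.0 kcal/mol, outside the class's margin of 0.6 kcal/mol; of the two the class's rule lands nearer.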